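`[cH:9]1[cH:1][cH:2][n:3][n:7][cH:11]1.CC(C)/[CH:5]=[CH:6]/C>>CC(C)[C@H:5]1[C@H:11]2[CH:9]=[CH:1][C@H:2]([N:3]=[N:7]2)[C@@H:6]1C`

`[cH:9]1[cH:1][cH:2][n:3][n:7][cH:11]1.C/[CH:6]=[CH:5]/C>>C[C@H:6]1[C@@H:2]2[CH:1]=[CH:9][C@@H:11]([N:7]=[N:3]2)[C@@H:5]1C`

Read from left to right, both reactions drawn here are of one class: each is a Diels-Alder reaction of an azine with an alkene or allene.

Same in both the isopropyl member and the methyl member: the azine is pyridazine, `[cH:9]1[cH:1][cH:2][n:3][n:7][cH:11]1`, a six-membered ring running C9, C1, C2, N3, N7, C11 and back to C9, with its two nitrogens adjacent. It acts as the diene through C2 and C11, the ring carbons that stand opposite each other. The alkene partner is drawn trans in both, its two reacting carbons are C5 and C6, and C6 carries a methyl group. Two bonds form, C2-C6 and C11-C5, and as drawn no bond breaks outright. In the same step C6-C5, C2-N3, N7-C11, C1-C2 and C9-C11 each drops to a single bond, while N3-N7 and C9-C1 each rises to a double bond. The one group that differs stands on C5: isopropyl in the isopropyl member, methyl in the methyl member. It sits directly on a reacting atom, the alkene carbon of the new bond C11-C5. Each product is a bicycle with C2 and C11 as bridgeheads, joined by three two-atom bridges: C9-C1, N3-N7 and C6-C5.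

No structure is optimised anew for either level: the geometries are those of B3LYP-D3(BJ)/def2-SVP; for either member a barrier is the height above the separated molecules; electronic energy and the gas phase apply to every barrier here; which barrier is the lower is said only for gaps over 1.0 kcal/mol.

At B3LYP/def2-SVP the barrier is 36.7 kcal/mol for the isopropyl member and 34.7 kcal/mol for the methyl member, a gap of 2.0 kcal/mol with the methyl member as the lower.

For the isopropyl member the barrier at B3LYP-D3(BJ)/def2-SVP is 24.5 kcal/mol, for the methyl member it is 24.2 kcal/mol: 0.3 kcal/mol apart, and so too close to call.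

Going from B3LYP/def2-SVP to B3LYP-D3(BJ)/def2-SVP, the barrier of the isopropyl member moves by -12.2 kcal/mol, that of the methyl member by -10.5 kcal/mol: the gap (the methyl member's barrier less the isopropyl member's) goes from -2.0 kcal/mol to -0.3 kcal/mol and so moves by 1.7 kcal/mol.

Over 319 counted pairs, made of 277 reactions of this class, the same change of level moves a barrier by 10.9 kcal/mol in the median and a pair's gap by 0.9 kcal/mol, sizes without sign; eight of ten gaps move by 2.1 kcal/mol or less; taken over the 210 pairs whose gap is called at B3LYP/def2-SVP: the same order at B3LYP-D3(BJ)/def2-SVP in 143, the other order in 3, too close to call in 64; the class's count takes in this pair too.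

Where a further pair of the class comes in, the gap at B3LYP-D3(BJ)/def2-SVP is estimated as the gap at B3LYP/def2-SVP, plus or minus 2.1 kcal/mol in eight cases of ten; the barriers themselves move at least twice as far: 10.9 kcal/mol in the median against 0.9 kcal/mol; the 2.1 kcal/mol comes from the spread of the gaps' moves and says nothing of the error of either level.

With 1.7 kcal/mol, the move of this pair's gap lies within the allowance of 2.1 kcal/mol; and the order that is called at B3LYP/def2-SVP cannot be called at B3LYP-D3(BJ)/def2-SVP.

How often such an estimate holds was counted on some computed cases of the class; for further cases it may hold less often.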